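Look at `COC(OC)[C@@:9]1(C)[CH2:5][C:6](=O)[O:3]1>>COC(OC)[C:9](C)=[CH2:5].O=[C:6]=[O:3]` and start with the bonds that have to be broken and made: C5-C6 breaks, C9-O3 breaks, C5-C9 rises to a double bond and O3-C6 rises to a double bond. As drawn, from left to right, this step is a loss of carbon dioxide from a beta-lactone ([2+2] cycloreversion to an alkene). Now read the reactant, `COC(OC)[C@@:9]1(C)[CH2:5][C:6](=O)[O:3]1`. Its four-membered ring runs from C9 to C5, on to C6, on to O3 and back to C9, so every one of the four bonds of that ring changes. What is C6? It is the carbonyl carbon of the lactone, bonded to C5, to the ring oxygen O3 and, by a double bond, to an oxygen outside the ring that carries no label. What is attached to C5? Two hydrogens, along with its ring neighbours C6 and C9, so C5 is a methylene. And C9? Besides C5 and O3 it carries a methyl group and a dimethoxymethyl group, a carbon bearing one hydrogen and two methoxy groups, and it is a stereocentre with the configuration as drawn. The methyl group and the dimethoxymethyl group keep all their own bonds from left to right. Which atoms end up in which molecule? Trace the two broken bonds: C5 and C9 stay joined in one fragment, C6 and O3 in the other. What is new in `[CH2:5]=[C:9](C)C(OC)OC`? The C5-C9 double bond, with C5 now a terminal methylene and C9 bearing the methyl group and the dimethoxymethyl group, its stereocentre gone. What is new in `O=[C:6]=[O:3]`? C6 now has two double bonds, one to O3 and one to the former carbonyl oxygen. Counted from the reactant at its lowest located minimum; in this class one molecule passes through the saddle point; all at B3LYP-D3(BJ)/def2-SVP in the gas phase, the geometries and harmonic frequencies too. Added here is the change in zero-point energy, the energy that a molecule's vibrations keep even at absolute zero. A correction of -2.5 kcal/mol leads from 38.2 kcal/mol in electronic energy to 35.7 kcal/mol with zero-point energy. Four in five of 170 counted reactions of the class show a correction from -2.8 kcal/mol to -2.0 kcal/mol, median -2.4 kcal/mol. Among these reactions a correction of -2.4 kcal/mol brought the electronic barrier to the one with zero-point energy, within a margin of 0.4 kcal/mol, in at least four cases in five. Here: 35.8 kcal/mol with the median correction, 35.7 kcal/mol by the calculation: 0.1 kcal/mol apart, inside the margin.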